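`N#[C:6][NH:3][C:5](O)=[O:4]`

Student: Which bonds change when the cyano group passes from nitrogen to oxygen in this carbamic acid, and how much does its barrier depend on the kind of calculation?

Tutor: C6-O4 has to be made and N3-C6 has to be broken in `N#[C:6][NH:3][C:5](O)=[O:4]>>[H]/[N:3]=[C:5](\O)[O:4][C:6]#N`. A class here gathers steps in which the same bonds change; in this step a carbon-oxygen bond forms, a carbon-nitrogen bond breaks, a carbon-nitrogen single bond becomes a double bond and a carbon-oxygen double bond becomes a single bond; its fellow members are steps that start from one molecule, from two public data sets, recomputed here. The class takes in which changing bonds share an atom and leaves out all else in a structure; in size the members go up to 10 non-hydrogen atoms.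

Now to the molecule itself. The reactant is a carbamic acid that carries a cyano group on its nitrogen. N3 stands between two carbons, C5 and C6, and bears one hydrogen. C5 is the acid carbon: it holds N3, the carbonyl oxygen O4 and a hydroxyl group. C6 is the cyano carbon, triply bonded to the terminal nitrogen. O4 and C6 share no bond in the reactant, and the route from one to the other runs through C5 and N3. At the saddle point the reacting atoms N3, C5, O4 and C6 form a ring of four atoms. The product is a cyanate: the new C6-O4 bond puts the cyano carbon on O4, which now links it to C5. N3 now bears its hydrogen and a double bond to C5.

Electronic energies in the gas phase, barriers from the minimum at the reactant end of the path; both levels on geometries from B3LYP-D3(BJ)/def2-SVP. +0.2 kcal/mol: by so much this step's barrier moves from B3LYP/def2-SVP, 67.5 kcal/mol, to B3LYP-D3(BJ)/def2-SVP, 67.7 kcal/mol. Among the 122 steps of its class computed alike the median move is +0.3 kcal/mol; between -0.5 kcal/mol and +1.0 kcal/mol lie eight of ten: this step lies inside that span. In the median the class hardly moves, by +0.3 kcal/mol: what matters is the allowance; take the barrier at B3LYP/def2-SVP of a next step computed alike and add the median of its class; the barrier at B3LYP-D3(BJ)/def2-SVP should lie within 0.8 kcal/mol of that: it held in eight of ten or more of these steps. If nothing is added, this step's barrier at B3LYP/def2-SVP is 0.2 kcal/mol off the one at B3LYP-D3(BJ)/def2-SVP; adding the median gives 67.8 kcal/mol and leaves 0.1 kcal/mol: within the allowance. The 122 steps counted include this step.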